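The diene `CC/[CH:3]=[CH:9]/[CH:2]=[CH2:8]` carries an ethyl group on C3, one end of the four-carbon chain C3, C9, C2, C8, and its other end, C8, is a methylene end with no substituent. The aldehyde `c1cc(C[CH:5]=[O:1])co1` has its carbonyl carbon C5 bonded to a methylene group that links it to a furan ring, and its carbonyl oxygen O1 bears no group at all. Either end of the diene can bond to either atom of the carbonyl group, and a six-membered ring closes in each case. On the meta paths C8-C5 and C3-O1 form, as drawn in `CC/[CH:3]=[CH:9]/[CH:2]=[CH2:8].c1cc(C[CH:5]=[O:1])co1>>CC[C@H:3]1[CH:9]=[CH:2][CH2:8][C@H:5](Cc2ccoc2)[O:1]1`. On the ortho paths C3-C5 and C8-O1 form, as drawn in `CC/[CH:3]=[CH:9]/[CH:2]=[CH2:8].c1cc(C[CH:5]=[O:1])co1>>CC[C@@H:3]1[CH:9]=[CH:2][CH2:8][O:1][C@@H:5]1Cc1ccoc1`. Each of these two bond pairs comes by an endo path and an exo path, which end in different stereoisomers: `CC[C@H:3]1[CH:9]=[CH:2][CH2:8][C@@H:5](Cc2ccoc2)[O:1]1` and `CC[C@H:3]1[CH:9]=[CH:2][CH2:8][C@H:5](Cc2ccoc2)[O:1]1` on the meta side, `CC[C@@H:3]1[CH:9]=[CH:2][CH2:8][O:1][C@@H:5]1Cc1ccoc1` and `CC[C@H:3]1[CH:9]=[CH:2][CH2:8][O:1][C@@H:5]1Cc1ccoc1` on the ortho side. In the meta products C3 and C5 both stand next to O1, and in the ortho products C3 and C5 are bonded to each other. On every path C5-O1, C3-C9 and C2-C8 drop to single bonds and C2-C9 rises to a double bond.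

The forecaster reasoned that C5 would be the electron-poor end of the carbonyl group and that C8 would be the electron-rich terminus of the diene. Joining those two atoms should satisfy the electronic demand of both molecules, and it should also keep the two side chains apart across the ring oxygen. Both meta paths should therefore lie well below both ortho paths. The forecaster assumed that the saturated chain on C5 would offer no benefit in an endo arrangement. The forecaster expected that the exo meta path would have the lowest barrier of the four, with the endo meta path next. An endo ortho arrangement would also force the ethyl group and the furan-bearing chain toward a cis relationship on adjacent ring carbons. The forecaster judged that the endo ortho path would have the highest barrier, with the exo ortho path in between.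

Here the level is ωB97M-V/def2-TZVP//B3LYP-D3(BJ)/def2-SVP in the gas phase, energies are told in electronic energy and a barrier is measured from the separated molecules, save where something else is named. The blind forecast that the barriers would rise in the order the exo meta path, the endo meta path, the exo ortho path and the endo ortho path does not hold: in rising order of the barrier in electronic energy above the separated molecules at ωB97M-V/def2-TZVP//B3LYP-D3(BJ)/def2-SVP in the gas phase: the endo meta path, 21.5 kcal/mol, and the exo meta path, 21.7 kcal/mol, about the same; the endo ortho path, 25.0 kcal/mol; the exo ortho path, 26.2 kcal/mol.

At each transition state the reacting atoms form a ring of six atoms. By bond order is meant the Wiberg bond order in the IAO basis, at B3LYP-D3(BJ)/def2-SVP. Turning to the forming bonds of the meta family, the optimised geometry shows 1.97 Å for C8-C5 and 2.12 Å for C3-O1 at the transition state of the endo meta path, with a synchronicity of 0.75 at the transition state of the endo meta path. Here the two forming bonds have made 42% of their change in bond order on average at the transition state of the endo meta path, and C8-C5 is further along than C3-O1 at the transition state of the endo meta path. The exo counterpart has 2.00 Å for C8-C5 and 2.08 Å for C3-O1 at the transition state of the exo meta path and a synchronicity of 0.80 at the transition state of the exo meta path. There the two forming bonds have made 42% of their change in bond order on average at the transition state of the exo meta path. The ortho family forms the other pair of bonds, and its endo geometry shows 2.05 Å for C3-C5 and 2.00 Å for C8-O1 at the transition state of the endo ortho path and a synchronicity of 0.89 at the transition state of the endo ortho path. In this structure the two forming bonds have made 44% of their change in bond order on average at the transition state of the endo ortho path. Its exo counterpart comes to 2.09 Å for C3-C5 and 1.99 Å for C8-O1 at the transition state of the exo ortho path and a synchronicity of 0.92 at the transition state of the exo ortho path. For this geometry, the two forming bonds have made 43% of their change in bond order on average at the transition state of the exo ortho path. The transition state is central in all four paths.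

Now the barriers themselves, pair by pair. The barrier in electronic energy above the separated molecules at ωB97M-V/def2-TZVP//B3LYP-D3(BJ)/def2-SVP in the gas phase of the exo meta path and that of the endo meta path lie 0.2 kcal/mol apart, which counts as about the same. The endo meta path and the exo meta path lie too close to name a winner. Across the fork, the barrier in electronic energy above the separated molecules at ωB97M-V/def2-TZVP//B3LYP-D3(BJ)/def2-SVP in the gas phase of the endo meta path lies 3.5 kcal/mol below that of the endo ortho path. Set against the remaining ortho path, the barrier in electronic energy above the separated molecules at ωB97M-V/def2-TZVP//B3LYP-D3(BJ)/def2-SVP in the gas phase of the endo meta path lies 4.7 kcal/mol below that of the exo ortho path. A second set of numbers starts with a 16.1 kcal/mol barrier in electronic energy above the separated molecules at B3LYP-D3(BJ)/def2-SVP in the gas phase on the endo meta path. Then comes a 16.6 kcal/mol barrier in electronic energy above the separated molecules at B3LYP-D3(BJ)/def2-SVP in the gas phase on the exo meta path. Next comes a 19.4 kcal/mol barrier in electronic energy above the separated molecules at B3LYP-D3(BJ)/def2-SVP in the gas phase on the endo ortho path. The fourth value is a 20.7 kcal/mol barrier in electronic energy above the separated molecules at B3LYP-D3(BJ)/def2-SVP in the gas phase on the exo ortho path.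

The products come next, counted as reaction energies. In rising order of the reaction energy in electronic energy between the separate, relaxed molecules of the two sides at ωB97M-V/def2-TZVP//B3LYP-D3(BJ)/def2-SVP in the gas phase: the endo meta path, -30.0 kcal/mol, and the exo meta path, -29.5 kcal/mol, about the same; the endo ortho path, -26.3 kcal/mol, and the exo ortho path, -26.1 kcal/mol, about the same. Does the reaction energy go along with the barrier here? Among the four paths, in every pair that differs in both, the lower barrier in electronic energy above the separated molecules at ωB97M-V/def2-TZVP//B3LYP-D3(BJ)/def2-SVP in the gas phase goes with the lower reaction energy between the separate, relaxed molecules of the two sides; in one further pair the barrier differs though the reaction energy does not.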